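A: Start at the reactant end of the path, with the step as drawn: `C[C:7](=[CH2:9])[CH-:4][N+:5](c1ccc(F)cc1)=[CH2:6]>>C[C:7]1=[CH:4][N:5](c2ccc(F)cc2)[CH2:6][CH2:9]1`.

B: Read the left side for me. Which five atoms matter?

A: C9, C7, C4, N5 and C6, joined in that order as an open chain. C9 is a methylene end, double-bonded to C7, and C7 also carries a methyl group. C4 bears one hydrogen and the formal negative charge. N5 bears the formal positive charge and a fluorophenyl ring, with the fluorine para to the nitrogen. N5 is double-bonded to C6, the second methylene end.

B: And the right side, `CC1=CN(c2ccc(F)cc2)CC1`?

A: A ring of five atoms: C7, C4, N5, C6 and C9. One new bond closes it, C6-C9. The formal charges on C4 and N5 are gone. C4-C7 rises to a double bond. N5-C6 drops to a single bond, and C7-C9 drops to a single bond. The methyl group stays on C7 and the fluorophenyl ring stays on N5. The step drawn here, read from left to right, is a 1,5-electrocyclisation of a C-vinyl azomethine ylide.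

B: Which conventions hold for the energies and the bonds along the path?

A: Unless something else is named, an energy here is an electronic energy at B3LYP-D3(BJ)/def2-SVP in the gas phase, and a barrier is counted from the minimum at the reactant end of the path. Charges are IAO charges and bond orders are Wiberg bond orders in the IAO basis.

B: Then which two atoms do we watch?

A: C6 and C9, the two methylene ends, which carry the new bond. 25% of the way along the stretch of the path in which the bonds change the electronic energy at B3LYP-D3(BJ)/def2-SVP in the gas phase lies 7.1 kcal/mol above the minimum at the reactant end of the path; C6-C9 measures 2.66 Å (bond order 0.30).

B: Where does the transition state lie?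

A: The transition state lies at 38% of the stretch of the path in which the bonds change.

B: How high does it stand?

A: The calculation gives a barrier of 8.2 kcal/mol above the minimum at the reactant end of the path, in electronic energy at B3LYP-D3(BJ)/def2-SVP in the gas phase. Beside it stands a barrier of 8.3 kcal/mol above the minimum at the reactant end of the path, in electronic energy at ωB97M-V/def2-TZVP//B3LYP-D3(BJ)/def2-SVP in the gas phase.

B: How far has the forming bond C6-C9 come at the transition state?

A: At the transition state the forming bond stands at 31% of its change in bond order; under 40% counts as early and over 60% as late, so it is early; the per cent of the stretch measures something else, the place on the way.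

B: At what place on the path does C6-C9 reach the middle of its change?

A: C6-C9 reaches half of its change at 52% of the stretch of the path in which the bonds change. The path runs in one stage.

B: What do C6 and C9 show past the transition state?

A: 97% of the way along the stretch of the path in which the bonds change the electronic energy at B3LYP-D3(BJ)/def2-SVP in the gas phase lies 27.4 kcal/mol below the minimum at the reactant end of the path; C6-C9 measures 1.75 Å (bond order 0.95). At 97% of that stretch the path is not yet at its end: the energy there lies 17.4 kcal/mol above the minimum at the product end of the path. The calculation gives a reaction energy of -44.8 kcal/mol between the minima at the two ends of the path, in electronic energy at B3LYP-D3(BJ)/def2-SVP in the gas phase.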